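Before we touch any energy, read the groups off the two ends of the chain in this step: `Clc1ccc(/[CH:2]=[CH:3]/[CH:9]=[CH:7]\[CH:1]=[CH2:8])cc1>>Clc1ccc([C@@H:2]2[CH2:8][CH:1]=[CH:7][CH:9]=[CH:3]2)cc1`. As drawn, from left to right, this step is a 6 pi electrocyclic ring closure.

What do you see at the ends of the chain? C2 carries one hydrogen and a benzene ring with a chlorine para to the chain, and C8 is a bare methylene end with two hydrogens. Between these two ends run four further carbons, C3, C9, C7 and C1, each with one hydrogen and nothing else. So the reactant is an open chain of six carbons, a triene with an aryl group on one end. Double bonds stand at C2-C3, C7-C9 and C1-C8, with single bonds between them. How are those double bonds drawn? C2-C3 is trans, with the aryl group and C9 on opposite sides, and C7-C9 is cis, with C3 and C1 on the same side.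

Which bonds change? The new bond C8-C2 forms between the two chain ends. C3-C2 drops to a single bond, C7-C9 drops to a single bond and C8-C1 drops to a single bond. C9-C3 rises to a double bond, and C1-C7 rises to a double bond. None of the bonds of the benzene ring changes.

What is new in the product? It is a six-membered carbon ring with two double bonds, in which C2 is a stereocentre bearing one hydrogen and the chlorinated aryl ring, and C8 is a ring methylene.

Gas phase, electronic energies, barriers from the reactant at its lowest located minimum; the geometries come from B3LYP-D3(BJ)/def2-SVP. 30.0 kcal/mol at M06-2X/def2-TZVP, 29.3 kcal/mol at ωB97M-V/def2-TZVP: this step's barrier moves by -0.7 kcal/mol between the two. Eight of ten of the 171 steps of its class computed alike show a move between -1.0 kcal/mol and +0.2 kcal/mol, with a median of -0.4 kcal/mol: this step lies inside that span. Between M06-2X/def2-TZVP and ωB97M-V/def2-TZVP the class's median move is small, -0.4 kcal/mol: on a next step of this class computed alike it is the allowance that counts: 0.6 kcal/mol around the barrier at M06-2X/def2-TZVP with the median added, as in eight of ten or more of these steps. For this step too the sum came within the allowance: 29.6 kcal/mol, 0.3 kcal/mol from its barrier at ωB97M-V/def2-TZVP.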